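`CO[c:8]1[cH:9][cH:5]o[cH:2]1.C1CC1[CH:7]=[O:6]`

The bonds change within a ring of six reacting atoms at the saddle point: C2, C8, C9 and C5 of the furan `CO[c:8]1[cH:9][cH:5]o[cH:2]1`, and C7 and O6 of the aldehyde `C1CC1[CH:7]=[O:6]`. C2 and C5 are the two carbon atoms next to the ring oxygen of the furan; C8 carries the methoxy group and C7 the cyclopropyl group. Two new bonds close this ring. C2-C7 forms between carbon atoms, and C5-O6 forms between a furan carbon and the carbonyl oxygen. Within the furan part, C2-C8 drops to a single bond, C9-C5 drops to a single bond, and C8-C9 rises to a double bond. The carbonyl bond C7-O6 drops to a single bond. The result is the bicyclic product `CO[C:8]1=[CH:9][C@H:5]2O[C@@H:2]1[C@H:7](C1CC1)[O:6]2`, in which the former furan oxygen and O6 both bridge C5, and the transition state has the exo shape.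

All stationary points of this step, the saddle point and the minima on both sides, were optimised at B3LYP-D3(BJ)/def2-SVP in the gas phase. The two other levels considered enter as single points on those structures. What does the barrier of this one step become when the level is exchanged? By how much does each exchange move it, and in which direction?

The convention comes before any figure: unless something else is named, an energy here is an electronic energy at B3LYP-D3(BJ)/def2-SVP in the gas phase, and a barrier is counted from the separated molecules.

The shifts are taken in turn, beginning from the level of the geometries. For the first exchange, in electronic energy in the gas phase, the change from B3LYP-D3(BJ)/def2-SVP to M06-2X/6-311+G(d,p)//B3LYP-D3(BJ)/def2-SVP raises the barrier, counted from the separated molecules, by 1.2 kcal/mol. For the second, in electronic energy in the gas phase, the change from B3LYP-D3(BJ)/def2-SVP to PBE0-D3(BJ)/def2-TZVP//B3LYP-D3(BJ)/def2-SVP lowers the barrier, counted from the separated molecules, by 2.4 kcal/mol.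

The barriers themselves follow in the same sequence of levels. The approach of the two molecules to the saddle point costs a 22.0 kcal/mol barrier in electronic energy above the separated molecules at B3LYP-D3(BJ)/def2-SVP in the gas phase. The first single-point treatment yields a 23.2 kcal/mol barrier in electronic energy above the separated molecules at M06-2X/6-311+G(d,p)//B3LYP-D3(BJ)/def2-SVP in the gas phase. The second single-point treatment yields a 19.7 kcal/mol barrier in electronic energy above the separated molecules at PBE0-D3(BJ)/def2-TZVP//B3LYP-D3(BJ)/def2-SVP in the gas phase.

The energy balance of the step is a separate question: where does the bicyclic product lie relative to furan and aldehyde? With the optimised structures' own treatment the calculation finds a reaction energy in electronic energy between the separate, relaxed molecules of the two sides at B3LYP-D3(BJ)/def2-SVP in the gas phase that comes to 3.1 kcal/mol. The next treatment has a reaction energy in electronic energy between the separate, relaxed molecules of the two sides at M06-2X/6-311+G(d,p)//B3LYP-D3(BJ)/def2-SVP in the gas phase that comes to -0.9 kcal/mol. The remaining one has a reaction energy in electronic energy between the separate, relaxed molecules of the two sides at PBE0-D3(BJ)/def2-TZVP//B3LYP-D3(BJ)/def2-SVP in the gas phase that comes to -2.0 kcal/mol.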